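Here is the drawing I start from: `C/[N:8]=[N+:9](\C)[N-:5]C(=O)C(F)(F)F.CO[C:7]#[CH:2]>>CO[C:7]1=[CH:2][N:5](C(=O)C(F)(F)F)[N:9](C)[N:8]1C`. The forecaster thought that the methoxy group on C7 pushed electron density onto the terminal carbon C2. The forecaster reasoned that this made C2 the nucleophilic carbon and C7 the electrophilic one. The step drawn here, read from left to right, is a 1,3-dipolar cycloaddition of an azimine to an alkyne. Partner A is `C/[N:8]=[N+:9](\C)[N-:5]C(=O)C(F)(F)F`, which bears N5, N8 and N9, and partner B is `[CH:2]#[C:7]OC`, which bears C2 and C7.

I read the drawing atom by atom before I go on. N9 carries the formal plus charge and a methyl group. N5 carries the formal minus charge and the trifluoroacetyl group. N8 carries a methyl group and is double-bonded to N9. C7 carries the methoxy group, C2 carries a hydrogen, and a triple bond joins them. Two bonds form: N8-C7 and N5-C2. A ring of five atoms closes, with C7 and C2 on one side and the three nitrogens on the other. I commit to that reading.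

The forecaster reasoned that the trifluoroacetyl group drained charge from N5. It reasoned that partner A as a whole was electron-poor. The forecaster expected the electron-rich alkyne to donate from C2 toward the dipole. The forecaster argued that the two ends of each partner were too differently polarised for the new bonds to form in step. It expected N5-C2 to be the tight contact at the transition state. It expected N8-C7 to stay the long one. Such a transition state should look like two separate reagents held by one strong contact. The forecaster judged that the polarity match should ease the barrier from the complex of the two partners. It judged that the lost freedom of motion should still cost something. It expected both forming bonds to be long enough for an early transition state.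

I go to the calculation now and take one item at a time. Lengths come first. I start at the methylated end. The optimised structure has N8-C7 measuring 2.08 Å at the transition state. The forecast of 2.45 Å for N8-C7 was 0.37 Å too long. Now the acyl end: the calculation has N5-C2 measuring 2.27 Å. The forecast of 2.15 Å for N5-C2 was 0.12 Å too short, which counts as a hit. But the guess that N5-C2 would be the tight contact and N8-C7 the long one does not hold: N8-C7 is the shorter. In the finished ring I find N8-C7 measuring 1.40 Å at the product end of the path and N5-C2 measuring 1.44 Å. I keep those as my yardstick.

Lengths alone give me no position on the path. I want bond orders next. The charges are IAO charges and the bond orders are of Wiberg's kind, in the IAO basis, at B3LYP-D3(BJ)/def2-SVP. The two new contacts stand at an N8-C7 bond order of 0.34 at the transition state and an N5-C2 bond order of 0.26. I turn to the bonds inside the partners, which stand at an N8-N9 bond order of 1.34, an N9-N5 bond order of 1.25 and a C7-C2 bond order of 2.38. How far has each forming bond come? N8-C7 stands at 31% of its change in bond order, and N5-C2 stands at 26% of its change in bond order. At the transition state, N8-C7 and N5-C2 are about equally far along. The two forming bonds have made 28% of their change in bond order on average at the transition state. The blind forecast that the transition state would be early holds: the saddle point is early.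

Which orbital pair lies closest across the two partners? The gap from the HOMO of partner B to the LUMO of partner A at B3LYP-D3(BJ)/def2-SVP, 4.3 eV, is smaller than the gap from the HOMO of partner A to the LUMO of partner B at B3LYP-D3(BJ)/def2-SVP, 8.3 eV.

Only now do I need energies. Energies are given in free energy (low modes after Grimme, 1 M) at ωB97M-V/def2-TZVP//B3LYP-D3(BJ)/def2-SVP in the gas phase, unless something else is named, and a barrier is counted from the complex of the two partners. Over the whole path I get a reaction energy of -54.9 kcal/mol in free energy (low modes after Grimme, 1 M) between the minima at the two ends of the path at ωB97M-V/def2-TZVP//B3LYP-D3(BJ)/def2-SVP in the gas phase. Deforming the partners has its price. The electronic distortion energy of partner A at B3LYP-D3(BJ)/def2-SVP in the gas phase, 9.8 kcal/mol, and that of partner B, 10.1 kcal/mol, are about the same. Against that price stands an electronic interaction energy of -14.9 kcal/mol between the two distorted partners at the transition state at B3LYP-D3(BJ)/def2-SVP in the gas phase. I also note a barrier of 4.9 kcal/mol in electronic energy above the separated molecules at B3LYP-D3(BJ)/def2-SVP in the gas phase. I commit to the last number now. The step has to clear a barrier of 17.7 kcal/mol in free energy (low modes after Grimme, 1 M) above the complex of the two partners at ωB97M-V/def2-TZVP//B3LYP-D3(BJ)/def2-SVP in the gas phase. The blind forecast of 16.0 kcal/mol for the barrier in free energy (low modes after Grimme, 1 M) above the complex of the two partners at ωB97M-V/def2-TZVP//B3LYP-D3(BJ)/def2-SVP in the gas phase was 1.7 kcal/mol too low, which counts as a hit.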